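`CCC/[CH:2]=[CH:3]/[O:6][CH2:8]/[CH:1]=[CH:4]/C>>CCC[C@@H:2]([C@@H:4](C)[CH:1]=[CH2:8])[CH:3]=[O:6]`

`C/[CH:4]=[CH:1]/[CH2:8][O:6]/[CH:3]=[CH:2]/C1CC1>>C[C@H:4]([CH:1]=[CH2:8])[C@@H:2](C1CC1)[CH:3]=[O:6]`

Read from left to right, both reactions drawn here are of one class: each is a Claisen-type [3,3]-sigmatropic rearrangement of an allyl vinyl or allyl aryl ether, sulfide or amine.

Both reactions start from the same frame, an allyl vinyl ether with O6 in the middle. On one side, O6 is bonded to C3, and C3 is double-bonded to C2. On the other side, O6 is bonded to the methylene carbon C8, C8 to C1, and C1 is double-bonded to C4, which carries a methyl group. In both members one new carbon-carbon bond forms, C2-C4, and one bond breaks, O6-C8. C3-O6 rises to a double bond and C8-C1 rises to a double bond, while C2-C3 drops to a single bond and C1-C4 drops to a single bond.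

One group is changed. The propyl member has a straight chain of three carbons on C2, and the cyclopropyl member has a ring of three carbons there. The changed group stands directly on C2, one of the two ends of the new bond. Each product is an aldehyde, with C3 as the aldehyde carbon and O6 as its oxygen. C2 holds that aldehyde carbon, its propyl or cyclopropyl group and C4. C4 also bears a terminal vinyl group made up of C1 and C8.

The barriers are given in electronic energy, in the gas phase; both members' barriers are counted from the reactant at its lowest located minimum; the geometries come from B3LYP-D3(BJ)/def2-SVP for both levels; no lower barrier is named where the two lie within 1.0 kcal/mol. The members are compared by their boat transition states, and the chair ones are left out.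

At B3LYP/def2-SVP, the propyl member has a barrier of 34.7 kcal/mol and the cyclopropyl member one of 32.5 kcal/mol; the gap is 2.2 kcal/mol, and the lower barrier is the cyclopropyl member's.

At B3LYP-D3(BJ)/def2-SVP one finds a barrier of 30.2 kcal/mol for the propyl member and of 28.6 kcal/mol for the cyclopropyl member; the cyclopropyl member's is the lower by 1.6 kcal/mol.

The propyl member's barrier moves by -4.5 kcal/mol from B3LYP/def2-SVP to B3LYP-D3(BJ)/def2-SVP, the cyclopropyl member's by -3.9 kcal/mol; the gap between the two, counted as the cyclopropyl member's barrier less the propyl member's, changes from -2.2 kcal/mol to -1.6 kcal/mol, by 0.6 kcal/mol.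

Across 1,500 counted pairs of 1,538 reactions in this class, a single barrier moves by a median of 3.3 kcal/mol, the gap of a pair by a median of 0.5 kcal/mol, signs left aside; eight of ten gaps stay within 1.0 kcal/mol; among the 877 pairs with a called gap at B3LYP/def2-SVP the order is the same at B3LYP-D3(BJ)/def2-SVP for 732, the other way round for none and too close to call for 145; this pair is one of those counted.

When a further pair of the class is taken up, the gap at B3LYP-D3(BJ)/def2-SVP is usually found within 1.0 kcal/mol of the gap at B3LYP/def2-SVP; a single barrier is another matter: its median move, 3.3 kcal/mol, is at least twice the gap's, 0.5 kcal/mol; none of these numbers says how accurate either level is.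

For this pair the gap's move is 0.6 kcal/mol: within the 1.0 kcal/mol that covers eight cases of ten; and the order stands: the lower barrier is the cyclopropyl member's at B3LYP/def2-SVP and at B3LYP-D3(BJ)/def2-SVP.

How often such an estimate holds was counted on some computed cases of the class; for further cases it may hold less often.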